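`[H]/N=[C:9]1/C[C:4](N)=[C:2](C)/[C:7]1=[N:1]\[H]`

Let us start with what has to change, atom by atom. C9-C4 forms and C7-C9 breaks. That is the core of the step, and you can read it straight off the labelled reaction `[H]/N=[C:9]1/C[C:4](N)=[C:2](C)/[C:7]1=[N:1]\[H]>>[H]/N=[C:9]1/C[C:4]1(N)[C:2](C)=[C:7]=[NH:1]`.

Where do these atoms sit in the reactant `[H]/N=[C:9]1/C[C:4](N)=[C:2](C)/[C:7]1=[N:1]\[H]`? C9 and C7 are neighbours in a ring of five carbons, and each carries an exocyclic imine nitrogen; the one on C7 is N1. C4 bears the amino group, C2 the methyl group, and a double bond is drawn between these two.

What do you find in the product `[H]/N=[C:9]1/C[C:4]1(N)[C:2](C)=[C:7]=[NH:1]`? C9 is now joined to C4, so a ring of three carbons has closed, made of C9, the methylene carbon and C4. C7 has left the ring. C4-C2 drops to a single bond, and C7-C2 rises to a double bond. C7 therefore ends up with a double bond on each side, one to C2 and one to N1. At the saddle point the reacting atoms form a ring of four atoms.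

Now the questions. How high is the climb to that saddle point? And how does the number move when you change the level while leaving the structures as they were optimised?

You need a convention for the energies: the level is B3LYP-D3(BJ)/def2-SVP in the gas phase and the energies are given in electronic energy, unless something else is named; a barrier is counted from the minimum at the reactant end of the path.

For the geometry's own level, the calculation gives a barrier of 94.4 kcal/mol in electronic energy above the minimum at the reactant end of the path at B3LYP-D3(BJ)/def2-SVP in the gas phase.

What does the same functional give once its dispersion term is taken away? The calculation gives a barrier of 93.8 kcal/mol in electronic energy above the minimum at the reactant end of the path at B3LYP/def2-SVP//B3LYP-D3(BJ)/def2-SVP in the gas phase.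

As for the dispersion term itself, at B3LYP-D3(BJ)/def2-SVP, in electronic energy, the D3(BJ) dispersion term moves the barrier, counted from the minimum at the reactant end of the path, by 0.6 kcal/mol, which counts as about the same.

Now change both functional and basis set, and the calculation gives a barrier of 95.2 kcal/mol in electronic energy above the minimum at the reactant end of the path at ωB97M-V/def2-TZVP//B3LYP-D3(BJ)/def2-SVP in the gas phase.

What is the shift here? The calculation finds that going from B3LYP-D3(BJ)/def2-SVP to ωB97M-V/def2-TZVP//B3LYP-D3(BJ)/def2-SVP, in electronic energy in the gas phase, moves the barrier, counted from the minimum at the reactant end of the path, by 0.7 kcal/mol, which counts as about the same.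

And where does the path end? At the geometry's own level the calculation gives a reaction energy of 66.4 kcal/mol in electronic energy between the minima at the two ends of the path at B3LYP-D3(BJ)/def2-SVP in the gas phase.

With the dispersion term removed you get a reaction energy of 65.4 kcal/mol in electronic energy between the minima at the two ends of the path at B3LYP/def2-SVP//B3LYP-D3(BJ)/def2-SVP in the gas phase.

The other functional and basis set give a reaction energy of 63.2 kcal/mol in electronic energy between the minima at the two ends of the path at ωB97M-V/def2-TZVP//B3LYP-D3(BJ)/def2-SVP in the gas phase.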